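Bonds to settle in `C/N=[CH:5]\[C:4](=[O:3])[NH:1]O>>[O+:3]#[C-:4].C/N=[CH:5]\[NH:1]O`: N1-C5 has to form, while C4-C5 and N1-C4 have to break. A class means here the same pattern of bonds that form, break or change their order, between the same elements; its members are steps of two public data sets, computed anew.

The reactant `C/N=[CH:5]\[C:4](=[O:3])[NH:1]O` is an open chain with no ring as drawn. Its carbonyl carbon C4 bears three partners: O3 through a double bond, and C5 and N1 through single bonds. N1 bears one hydrogen and a hydroxy group, and with C4 and O3 it forms a hydroxamic acid. C5 bears one hydrogen and is double-bonded to an imine nitrogen, which carries a methyl group. That nitrogen, the hydroxy oxygen and the methyl carbon have no labels, and none of their bonds is among the changes. The reacting atoms are therefore the three in the chain, N1, C4 and C5, plus the carbonyl oxygen O3.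

C4 stands between N1 and C5 in the reactant, and this single step takes it out from between them. One reactant gives two products. C4 departs with O3 as `[C-:4]#[O+:3]`, carbon monoxide, drawn with a triple bond between C4 and O3, a formal minus charge on C4 and a formal plus charge on O3. The other product is `C/N=[CH:5]\[NH:1]O`, an amidine whose new bond is N1-C5: C5 now bears N1, its hydrogen and the imine nitrogen, and N1 bears C5, its hydrogen and the hydroxy group. At the saddle point N1, C4 and C5 form a ring of three atoms, and C4-O3 lies outside that ring.

Electronic energies in the gas phase, barriers from the minimum at the reactant end of the path; both levels on geometries from B3LYP-D3(BJ)/def2-SVP. This step's barrier is 75.5 kcal/mol at B3LYP/def2-SVP and 74.4 kcal/mol at B3LYP-D3(BJ)/def2-SVP: it moves by -1.1 kcal/mol. In its class, 58 steps computed alike, the same change comes to -0.6 kcal/mol in the median and to between -1.3 kcal/mol and -0.1 kcal/mol in eight of ten: this step lies inside that span. Add the class's median to a barrier at B3LYP/def2-SVP: in eight of ten or more of these steps the sum lay within 0.7 kcal/mol of the barrier at B3LYP-D3(BJ)/def2-SVP; on a next step of the class allow for as much. For this step too the sum came within the allowance: 74.9 kcal/mol, 0.5 kcal/mol from its barrier at B3LYP-D3(BJ)/def2-SVP; without the median added the miss is 1.1 kcal/mol; this step is itself among the 58 steps counted.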